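`[CH:1]#[N+:6][CH2-:7].CN(C)C(=O)[C:3](C)=[CH2:8]`

Must C1-C8 and C7-C3 both be made in `[CH:1]#[N+:6][CH2-:7].CN(C)C(=O)[C:3](C)=[CH2:8]>>CN(C)C(=O)[C@@:3]1(C)[CH2:7][N:6]=[CH:1][CH2:8]1`, and does any bond have to break outright?

As drawn, from left to right, this step is a 1,3-dipolar cycloaddition of a nitrile ylide to an alkene.

Yes, both have to be made, and the drawing shows no bond broken outright. C1-C8 is a new bond between the ylide carbon that bears one hydrogen and the methylene end of the alkene. C7-C3 is a new bond between the methylene carbon of the ylide and the alkene carbon that bears the substituents.

Now take each molecule in turn. On the left, `[CH:1]#[N+:6][CH2-:7]` is the nitrile ylide: C1 is triple-bonded to N6, N6 carries a formal positive charge, and C7 carries a formal negative charge. Beside it stands the alkene `[CH2:8]=[C:3](C)C(=O)N(C)C`, in which C8 is the methylene end and C3 carries a methyl group and the dimethylamide group. C8-C3 drops to a single bond.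

On the right stands `CN(C)C(=O)[C@:3]1(C)[CH2:8][CH:1]=[N:6][CH2:7]1`, a neutral molecule with no formal charges. It contains a five-membered ring with one nitrogen atom. That ring runs from C3 through C7, N6, C1 and C8 back to C3, with a double bond between N6 and C1. C3 is a stereocentre, bonded to C7, C8, the methyl group and the dimethylamide group.

Reaction energies are differences between the separate, relaxed molecules of the two sides; the energies are electronic, in the gas phase; both levels are run on one set of geometries, from B3LYP-D3(BJ)/def2-SVP.

For this step the calculation gives a reaction energy of -67.7 kcal/mol at B3LYP-D3(BJ)/def2-SVP and of -74.3 kcal/mol at ωB97M-V/def2-TZVP; that is a shift of -6.6 kcal/mol.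

For this class (262 counted steps), the median shift is -6.6 kcal/mol and eight of ten fall between -7.9 kcal/mol and -5.8 kcal/mol; this step, one of those counted, lies inside that span.

For a further step in this class, its reaction energy at B3LYP-D3(BJ)/def2-SVP less 6.6 kcal/mol stands for the one at ωB97M-V/def2-TZVP, usually to within 1.3 kcal/mol (how far that span reaches from its median); the margin tells how well the one level can stand in for the other in this class, not how accurate either is.

Worked on this step, -67.7 kcal/mol less 6.6 kcal/mol makes -74.3 kcal/mol: the value at ωB97M-V/def2-TZVP, to the tenth.

How often such an estimate holds was counted on some computed cases of the class; for further cases it may hold less often.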